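The bonds that have to break in `CC(C)[C:7]1=[CH:8][CH2:5][N:9]=[N:1][C@H:6]1C>>CC(C)/[C:7]([CH:8]=[CH2:5])=[CH:6]/C.[N:9]#[N:1]` are C5-N9 and C6-N1, and no bond forms between atoms that start out unconnected. Note on the reactant: it is a six-membered ring of four carbons and two nitrogens, running C7, C8, C5, N9, N1, C6 and closing back on C7. It has two double bonds, one between the nitrogens N9 and N1 and one between C7 and C8. C5 and C6 are the two ring carbons joined to nitrogen. C5 is a methylene with no substituent. C6 carries a methyl group and one hydrogen, and it is a stereocentre as drawn. C7, next to C6, carries an isopropyl group, and C8 carries one hydrogen. With both carbon-nitrogen bonds gone, the ring is open and the two nitrogens leave as dinitrogen, N1-N9 rising to a triple bond. In the carbon chain, C5-C8 rises to a double bond, C7-C6 rises to a double bond, and C8-C7 drops to a single bond. That leaves an open-chain diene, with C5 now a methylene end and the new C7-C6 double bond stereogenic. Of this reaction's class 48 reactions are computed by us and summarised on a card (the numbers of one class's reactions, counted together); each is, as drawn, a retro-Diels-Alder loss of dinitrogen from a 3,6-dihydropyridazine to a diene; all of them start from a 3,6-dihydropyridazine with groups beside nitrogen and on the double bond; for each the path counted is the one that forms the new stereogenic double bond in the (Z) form. Measured from the minimum at the reactant end of the path, every barrier here is an electronic energy at ωB97M-V/def2-TZVP//B3LYP-D3(BJ)/def2-SVP in the gas phase. 14.0 kcal/mol is the card's median barrier, and 11.0 kcal/mol to 16.7 kcal/mol holds eight of ten of its barriers. As an estimate for a member left out, the median of the others has a mean absolute error of 2.1 kcal/mol; for 40% of the members it lies within two kcal/mol. Left out in its turn, this reaction is given 14.0 kcal/mol. This reaction's own calculation finds a barrier of 17.0 kcal/mol. Of the card's barriers eight in ten fill a range, and this one lies over its upper end. 3.0 kcal/mol too low: so the estimate came out, a miss larger than the card's mean error of 2.1 kcal/mol. For the two breaking bonds the card keeps two counts: one of the shorter and one of the longer in each reaction; at the saddle point, eight of ten of the card's reactions show the shorter breaking bond (C6-N1 here) at 1.71 Å to 1.84 Å; estimate 1.80 Å, calculation 1.85 Å; eight of ten of the card's reactions show the longer breaking bond (C5-N9 here) at 1.85 Å to 1.97 Å; estimate 1.88 Å, calculation 1.89 Å.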